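Start with the ring at the reactant end of the path, every bond in place. The reactant is `Oc1ncon1`, or with its labels `[n:1]1[o:5][cH:4][n:7][c:8]1[OH:2]`. It is a five-membered ring that runs N1, O5, C4, N7, C8 and back to N1. C8 carries a hydroxyl group through O2, and C4 carries a hydrogen. The product is `O=CN=C=NO`, with labels `[N:1]([OH:2])=[C:8]=[N:7][CH:4]=[O:5]`, an open chain in which the hydroxyl group sits on N1 and C4 ends as a formyl carbon.

Reading one drawing against the other, three bonds are made or lost. N1-O5 breaks, and that opens the ring. O2-C8 breaks, so the hydroxyl group leaves its carbon. O2-N1 forms, and the same hydroxyl group lands on the neighbouring nitrogen. The remaining ring bonds are kept and make up the chain from N1 through C8, N7 and C4 to O5.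

That leaves a synthetic chemist with a few plain questions. Does the ring open and the hydroxyl group move in one go, or one after the other? Where along the way is the top of the hill? How high is it?

Two conventions are needed for what comes next: bond orders are Wiberg bond orders in the IAO basis, and the level is B3LYP-D3(BJ)/def2-SVP in the gas phase and the energies are given in electronic energy, unless something else is named; a barrier is counted from the minimum at the reactant end of the path.

Take the sequence to begin with. For the ring opening against the arrival of the hydroxyl group on nitrogen, the calculation finds that along the path O2-N1 lags behind N1-O5. For the ring opening against the departure of that group from carbon, along the path O2-C8 lags behind N1-O5. As to intermediates on the way, the path runs in one stage.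

Now walk along the path and stop near its middle. The things to look at there are the gap between N1 and O5, and the position of O2 between its old partner C8 and its new partner N1. The calculation gives that at 51% of the stretch of the path in which the bonds change the electronic energy at B3LYP-D3(BJ)/def2-SVP in the gas phase is 69.3 kcal/mol above the minimum at the reactant end of the path, with O2-N1 at 1.77 Å (bond order 0.62), O2-C8 at 1.46 Å (0.77), N1-O5 at 2.87 Å (0.08).

Where is the top? According to the calculation, the transition state comes at 53% of the stretch of the path in which the bonds change. The climb to it comes out as a 69.3 kcal/mol barrier in electronic energy above the minimum at the reactant end of the path at B3LYP-D3(BJ)/def2-SVP in the gas phase. With the energy taken again on the same geometries, the calculation gives a 70.0 kcal/mol barrier in electronic energy above the minimum at the reactant end of the path at ωB97M-V/def2-TZVP//B3LYP-D3(BJ)/def2-SVP in the gas phase.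

What remains is the far side of the hill. How are things at the end of the stretch, for the hold of O2 on its two neighbours, for the gap between N1 and O5, and for the energy? The calculation gives that at 99% of the stretch of the path in which the bonds change the electronic energy at B3LYP-D3(BJ)/def2-SVP in the gas phase is 55.8 kcal/mol above the minimum at the reactant end of the path, with O2-N1 at 1.49 Å (bond order 0.91), O2-C8 at 2.02 Å (0.12), N1-O5 at 3.64 Å (0.05).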